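What sits on the reacting atoms in `C[C:10](=[O:8])[C:1](C1CCCC1)=[C:9]=[O:2].C[CH:6]=[O:4]>>C[C:10]1=[C:1](C2CCCC2)[C:9](=[O:2])[O:4][C@@H:6](C)[O:8]1`, straight from the drawing: C10 carries a methyl group, C1 carries a cyclopentyl ring, and C6 carries a methyl group and a hydrogen. As drawn, from left to right, this step is a [4+2] cycloaddition of an alpha-oxoketene with a carbonyl compound to a 1,3-dioxin-4-one.

Molecule one, `C[C:10](=[O:8])[C:1](=[C:9]=[O:2])C1CCCC1`, has two carbonyl units joined at C1: the ketone carbon C10 with its oxygen O8 on one side, the ketene carbon C9 with its oxygen O2 on the other. C1 has a double bond to C9, a single bond to C10 and the cyclopentyl ring, so it holds no hydrogen. Molecule two, `C[CH:6]=[O:4]`, is acetaldehyde, with C6 doubly bonded to O4. So molecule one brings a chain of four atoms, O8, C10, C1, C9, and molecule two brings a pair, C6 and O4.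

Two bonds form, one at each end of the chain: O8-C6 joins the ketone oxygen to the aldehyde carbon, and C9-O4 joins the ketene carbon to the aldehyde oxygen. The remaining changes are changes of order as drawn: O8-C10 drops to a single bond, C10-C1 rises to a double bond, C1-C9 drops to a single bond, and C6-O4 drops to a single bond. No atom leaves; everything in both molecules ends up in the one product.

The product, `C[C:10]1=[C:1](C2CCCC2)[C:9](=[O:2])[O:4][C@@H:6](C)[O:8]1`, has a new ring of six atoms, in which O4 and O8 are joined through C6. C6 now bears both of those oxygens, its methyl group and its hydrogen, and is drawn as a stereocentre. C9 keeps O2 as a carbonyl oxygen and now bears O4 as well. The methyl group on C10 and the cyclopentyl ring on C1 stand on the two ends of the new ring double bond.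

B3LYP-D3(BJ)/def2-SVP, gas phase, for energies, geometries and harmonic frequencies alike; in this class two molecules meet at the saddle point, and both barriers count from the separated molecules.

Zero-point energy is what a molecule's vibrations keep at absolute zero; a barrier takes in its change from starting point to saddle point.

The barrier goes from 2.9 kcal/mol in electronic energy to 4.6 kcal/mol with zero-point energy: by +1.7 kcal/mol.

Over 66 counted reactions of the class: a median of +1.8 kcal/mol, +1.4 kcal/mol to +2.2 kcal/mol for four in five.

A margin of 0.4 kcal/mol around the electronic barrier plus 1.8 kcal/mol took in at least four in five of these reactions: keep it for a further reaction.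

For this reaction the sum is 4.7 kcal/mol, the computed barrier 4.6 kcal/mol: a gap of 0.1 kcal/mol, inside the margin.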